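The reaction as drawn, `[CH:1]#[N+:6][CH2-:7].NC(=O)[CH:9]=[CH2:3]>>NC(=O)[C@@H:9]1[CH:1]=[N:6][CH2:7][CH2:3]1`, puts the amide group directly on C9, one of the two alkene carbons of `[CH2:3]=[CH:9]C(N)=O`, and leaves its neighbour C3 as an unsubstituted methylene end. The other partner, `[CH:1]#[N+:6][CH2-:7]`, carries nothing beyond its hydrogens: it is a chain of three heavy atoms, C1, N6 and C7. C1 bears one hydrogen and is triply bonded to N6. N6 carries a formal positive charge, and C7, a methylene carbon, carries a formal negative charge, so this partner is neutral overall.

The product `NC(=O)[C@@H:9]1[CH:1]=[N:6][CH2:7][CH2:3]1` contains a five-membered ring, and reading round it gives C9, C1, N6, C7 and C3. Each end of the three-atom chain has met one alkene carbon. The carbon with the amide group is now bonded to C1, and the methylene end C3 is bonded to C7, which places two methylene carbons side by side in the ring. Two bonds therefore form, C1-C9 and C7-C3, and C9-C3 drops to a single bond. The carbon-nitrogen triple bond of the one partner reappears as a carbon-nitrogen double bond in the ring, and the formal charges are gone. C9 keeps one hydrogen and C3 keeps two. No atom of the amide group stands among those whose bonds change, though C9 is now a stereocentre, drawn with one defined configuration.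

In the calculation, the saddle point of this step has the amide carbonyl group s-cis to the reacting C9-C3 double bond. How high does it lie on the way from the two partners to the ring?

Each number in a solvent rests on single points at the gas-phase geometries, in electronic energy at B3LYP-D3(BJ)/def2-SVP, and is set against the gas phase; the barrier is counted from the complex of the two partners; up to 0.5 kcal/mol counts as about the same. This step has, in the calculation, a barrier of 6.9 kcal/mol in the gas phase. The conductor-like model lowers the barrier by 0.5 kcal/mol in acetonitrile and lowers it by 0.2 kcal/mol in toluene: both count as about the same as in the gas phase. SMD lowers the barrier by 0.1 kcal/mol in acetonitrile and lowers it by 0.2 kcal/mol in toluene: both count as about the same as in the gas phase. Which of the two continuum models is used, the conductor-like one or SMD, moves the barrier by no more than 0.5 kcal/mol for either solvent. The charges are IAO charges. The labelled atoms are C1, N6 and C7 of the three-atom chain and C9 and C3 of the alkene, and at them C1-C9 and C7-C3 form while C9-C3 drops to a single bond. At the transition state the labelled atoms bear 0.11 e less charge, signs aside, than at the reactant end of the path. Of every 100 steps computed alike whose labelled atoms bear over 0.10 e less charge, signs aside, at the transition state, acetonitrile in the conductor-like model lowers the barrier in 31, leaves it about the same in 36 and raises it in 33: this step is one of the 36 with about the same barrier; in SMD acetonitrile leaves this step's barrier about the same.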